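How high is the barrier on each of the two ways in which the four-membered ring of `COc1ccc([C:2]2=[CH:4][C:7](=O)[C@@H:9]2Cl)cc1` can open? The ring is made of C2, C4, C7 and C9. C2 carries the para-methoxyphenyl group and is joined by a double bond to C4, which carries one hydrogen. C7 is the carbonyl carbon. C9 carries a chlorine atom and one hydrogen, is bonded to C2 and C7, and is the stereocentre of the reactant.

Opening the ring takes one bond break: C7-C9 breaks. No atom leaves, and each product is an isomer of the reactant. None of the bonds of the para-methoxyphenyl group breaks or forms. The remaining bonds of the ring are redrawn: C2-C9 rises to a double bond, C7-C4 rises to a double bond, and C4-C2 drops to a single bond. C7 ends doubly bonded to both C4 and its oxygen. The four ring carbons then form the open chain C9, C2, C4, C7, with the oxygen at the C7 end and the chlorine at the C9 end. In the products C9 is an alkene carbon and no longer a stereocentre.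

The new alkene unit at C2-C9 has chlorine and hydrogen at C9, and the para-methoxyphenyl group and C4 at C2, and these can be arranged about it in two ways. The two paths share all these bond changes and go by the name of the alkene. The E-alkene path is `COc1ccc([C:2]2=[CH:4][C:7](=O)[C@@H:9]2Cl)cc1>>COc1ccc(/[C:2]([CH:4]=[C:7]=O)=[CH:9]/Cl)cc1`, and the Z-alkene path is `COc1ccc([C:2]2=[CH:4][C:7](=O)[C@@H:9]2Cl)cc1>>COc1ccc(/[C:2]([CH:4]=[C:7]=O)=[CH:9]\Cl)cc1`.

Throughout, by bond order is meant the Wiberg bond order in the IAO basis, at B3LYP-D3(BJ)/def2-SVP. Three questions are open. How far has C7-C9 come at each transition state? What barrier does each path have? How do the two reaction energies stand?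

Progress along each path is read from C7-C9, the one bond that breaks. Take the E-alkene path: C7-C9 has covered 62% of the way to its product bond order at the E-alkene transition state. On the Z-alkene path, C7-C9 has covered 60% of the way to its product bond order at the Z-alkene transition state.

With the bond opening placed on both paths, the energies come next. Energies are given in electronic energy at ωB97M-V/def2-TZVP//B3LYP-D3(BJ)/def2-SVP in the gas phase, unless something else is named, and a barrier is counted from the reactant at its lowest located minimum. Both paths start from the same ring. Side by side, from the Z-alkene path to the E-alkene path the barrier in electronic energy above the reactant at its lowest located minimum at ωB97M-V/def2-TZVP//B3LYP-D3(BJ)/def2-SVP in the gas phase goes up by 8.1 kcal/mol, from 26.5 kcal/mol to 34.6 kcal/mol. The Z-alkene path is favoured over the E-alkene path, of the paths computed.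

Do the two transition states differ in the progress of the ring opening? Set beside each other, the share of its change in bond order that C7-C9 has made at the Z-alkene transition state, 60%, and that at the E-alkene transition state, 62%, are about the same. And their place along each path? The transition state is late in both paths.

The products come next: the reaction energy in electronic energy between the reactant and the product, each at its lowest located minimum at ωB97M-V/def2-TZVP//B3LYP-D3(BJ)/def2-SVP in the gas phase on the E-alkene path, 2.4 kcal/mol, is lower than that on the Z-alkene path, 3.8 kcal/mol. One further pair of barriers belongs to the same two transition states: the barrier in electronic energy above the reactant at its lowest located minimum at B3LYP-D3(BJ)/def2-SVP in the gas phase on the E-alkene path, 32.6 kcal/mol, is higher than that on the Z-alkene path, 23.6 kcal/mol.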